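`C[S@@+:7]([CH2-:5])[CH2:2][CH2:4]CC#N`

H4-C5 forms, H4-C4 breaks and C2-S7 breaks in this reaction as drawn: `C[S@@+:7]([CH2-:5])[CH2:2][CH2:4]CC#N>>C[S:7][CH3:5].N#CC[CH:4]=[CH2:2]`. The step drawn here, read from left to right, is an alpha',beta elimination of a free sulfonium ylide over five centres, the ylide carbon taking the beta hydrogen, giving an alkene and a sulfide. On the left stands one molecule, the sulfonium ylide. S7 has a formal positive charge and carries three carbons: a methyl group, C5 and C2. C5 is a methylene carbon with a formal negative charge. C2 is a methylene carbon bonded to C4, and C4 carries H4, one further hydrogen and a cyanomethyl group. On the right stand two neutral molecules. One is dimethyl sulfide: S7 with its methyl group and C5, now a second methyl group, with H4-C5 as its new bond. The other is an alkene, with a methylene end at C2 and the cyanomethyl group on C4. H4 passes from C4 to C5. C4-C2 rises to a double bond. Reaction energies are differences between the separate, relaxed molecules of the two sides; one set of geometries, optimised at B3LYP-D3(BJ)/def2-SVP, serves both levels; all energies are electronic energies in the gas phase. This step's reaction energy is -35.2 kcal/mol at B3LYP/def2-SVP and -28.6 kcal/mol at B3LYP-D3(BJ)/def2-SVP: the reaction energy shifts by +6.6 kcal/mol. For this class (50 counted steps), the shift has a median of +7.3 kcal/mol, eight of ten from +5.0 kcal/mol to +9.6 kcal/mol; this step, one of those counted, lies inside that span. For a further step in this class, the estimate of the reaction energy at B3LYP-D3(BJ)/def2-SVP is the value at B3LYP/def2-SVP plus 7.3 kcal/mol, usually to within 2.3 kcal/mol (how far the span above reaches from its median); that margin is on the change of level alone. This step by the rule: -35.2 kcal/mol plus 7.3 kcal/mol comes to -27.9 kcal/mol; the value computed at B3LYP-D3(BJ)/def2-SVP is -28.6 kcal/mol, 0.7 kcal/mol away, inside the margin.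

How often such an estimate holds was counted on some computed cases of the class; for further cases it may hold less often.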